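`Br[C:1](=[CH2:5])[CH:8]=[O:9].CO[C:3](OC)=[CH2:4]>>CO[C:3]1(OC)[CH2:5][C:1](Br)=[CH:8][O:9][CH2:4]1`

`Cl[C:1](=[CH2:5])[CH:8]=[O:9].CO[C:3](OC)=[CH2:4]>>CO[C:3]1(OC)[CH2:5][C:1](Cl)=[CH:8][O:9][CH2:4]1`

Each of the two reactions drawn here, read from left to right, is a hetero-Diels-Alder reaction of a heterodiene with an alkene.

The single change between the two structures is the halogen on C1: a bromine atom in the bromo member, a chlorine atom in the chloro member. In each member the heterodiene is an unsaturated aldehyde: the methylene carbon C5 is double-bonded to C1, C1 carries the halogen and is singly bonded to the aldehyde carbon C8, and C8 is double-bonded to O9. The alkene is the same molecule in both members: C3 bears two methoxy groups and is double-bonded to the methylene carbon C4. Two bonds form in both members: C5-C3 and O9-C4. No bond is drawn as broken. C5-C1, C8-O9 and C3-C4 each drops to a single bond, and C1-C8 rises to a double bond. The halogen sits on C1, which gets no new bond partner; C1 is next to C5, an atom that does. Each product is a six-membered ring that holds one oxygen atom. The ring runs O9, C4, C3, C5, C1, C8, with the two methoxy groups on C3, the halogen on C1 and the ring double bond between C1 and C8.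

Two barriers that lie 1.0 kcal/mol or less apart count as too close to call; the energies in both media rest on the geometries optimised in the gas phase; electronic energy and the level B3LYP-D3(BJ)/def2-SVP apply to every barrier here; a barrier means, for both members, the height above the separated molecules.

The bromo member comes to a barrier of 27.2 kcal/mol in the gas phase, the chloro member to one of 27.2 kcal/mol; to the tenth there is no gap: too close to call.

The barriers in a conductor-like polarizable continuum model of acetonitrile are 30.1 kcal/mol for the bromo member and 28.4 kcal/mol for the chloro member; between the two lies a gap of 1.7 kcal/mol, the chloro member being the lower.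

With the change of medium the bromo member's barrier moves by +2.9 kcal/mol and the chloro member's by +1.2 kcal/mol; taken as the chloro member's barrier less the bromo member's, the gap is 0.0 kcal/mol in the gas phase and -1.7 kcal/mol in the conductor-like model of acetonitrile, a move of 1.7 kcal/mol.

For the 110 pairs counted in this class, which 138 reactions make up, the median size of a barrier's move is 1.0 kcal/mol, that of a gap's move 0.5 kcal/mol; 1.3 kcal/mol or less is the move of eight gaps in ten; the order that is called in the gas phase, in 65 pairs, stands in the conductor-like model of acetonitrile in 63, is turned round in none and is too close to call in 2; this pair is among those counted.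

As for a further pair of this class, the gap in the conductor-like model of acetonitrile is estimated as the gap in the gas phase, plus or minus 1.3 kcal/mol in eight cases of ten; the barriers themselves move at least twice as far: 1.0 kcal/mol in the median against 0.5 kcal/mol; the 1.3 kcal/mol comes from the spread of the gaps' moves and says nothing of the error of the continuum model.

Here the gap moves by 1.7 kcal/mol, which is beyond the allowance of 1.3 kcal/mol; in the gas phase the two are too close to call; in the conductor-like model of acetonitrile the chloro member has the lower barrier.

How often such an estimate holds was counted on some computed cases of the class; for further cases it may hold less often.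

The gas-phase barriers are better taken from ωB97M-V/def2-TZVP, which on the same geometries gives 35.8 kcal/mol for the chloro member and 35.9 kcal/mol for the bromo member.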